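The forecaster could see the two drawn molecules, the product, the list of bonds that change, and the method to be used. No length, bond order or energy of the calculation was available to it. What the drawings show is this: partner A is `C[C:1]#[N+:9][O-:5]`, which bears C1, O5 and N9, and partner B is `[CH2:8]=[C:2](CO)C(=O)OC`, which bears C2 and C8. In partner A a methyl group sits on C1, C1 is drawn with a triple bond to N9, and N9 carries the formal positive charge next to the negatively charged O5. In partner B the methylene carbon C8 is doubly bonded to C2, and C2 bears both the methyl ester group and the hydroxymethyl group. In the product, `COC(=O)[C@:2]1(CO)[CH2:8][C:1](C)=[N:9][O:5]1`, these atoms are joined in a ring of five atoms. The bond C1-C8 forms, and so does O5-C2. The whole change reads `C[C:1]#[N+:9][O-:5].COC(=O)[C:2](CO)=[CH2:8]>>COC(=O)[C@@:2]1(CO)[O:5][N:9]=[C:1](C)[CH2:8]1`.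

The forecaster reasoned that both new bonds would be made in a single transition state. It expected the carbon-carbon contact at the open methylene end to be the tighter of the two. The oxygen would have to reach a carbon that already carries two substituents, and the forecaster thought that this contact should stay the longer one. The hydroxymethyl group was expected to push that distance further toward the long side. For the energy, the forecaster assumed an ordinary electronic barrier for an addition of this kind. It thought that the conjugated ester group should help somewhat, and it expected only a slight extra benefit from the s-cis arrangement. The forecaster argued that the free energy should stand well above the electronic value, since two molecules would lose translational and rotational freedom on combining. With both contacts pictured as long and the ring as unclosed, the forecaster concluded that the saddle point would come early on the path.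

The optimised saddle point, with the ester carbonyl group s-cis to the reacting C2-C8 double bond, has the reacting atoms in a ring of five atoms and shows a single imaginary frequency of 405i cm-1. The geometry comes first, starting with the carbon-carbon contact, for which the calculation finds a C1-C8 distance of 2.15 Å at the transition state. On this length, the forecast of 2.17 Å for C1-C8 came out 0.02 Å too long, which counts as a hit. For reference, the same contact reaches a C1-C8 distance of 1.51 Å at the product end of the path. The oxygen end of partner A shows an O5-C2 distance of 2.48 Å at the transition state. The forecast of 2.42 Å for O5-C2 came out 0.06 Å too short, which counts as a hit. In the finished ring the structure has an O5-C2 distance of 1.47 Å at the product end of the path.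

How much bonding these distances carry is a question for the bond orders, and here by bond order is meant the Wiberg bond order in the IAO basis, by charge the IAO charge, at B3LYP-D3(BJ)/def2-SVP. The analysis assigns C1-C8 with a bond order of 0.31 at the transition state and O5-C2 with a bond order of 0.15. Measured against the whole change of each bond, C1-C8 stands at 31% of its change in bond order, and O5-C2 stands at 17% of its change in bond order. As a combined measure, the two forming bonds have made 24% of their change in bond order on average. Regarding the place of the saddle point on the path: the blind forecast that the transition state would be early holds: the saddle point is early.

The energies remain. As a convention, energies are given in free energy (low modes after Grimme, 1 M) at ωB97M-V/def2-TZVP//B3LYP-D3(BJ)/def2-SVP in the gas phase, unless something else is named, and a barrier is counted from the separated molecules. Splitting the electronic energy between the two molecules shows what reaching the saddle-point shape costs each of them: the electronic distortion energy of partner A at B3LYP-D3(BJ)/def2-SVP in the gas phase, 16.5 kcal/mol, is larger than that of partner B, 7.4 kcal/mol. Against these costs stands an electronic interaction energy of -19.3 kcal/mol between the two distorted partners at the transition state at B3LYP-D3(BJ)/def2-SVP in the gas phase. The electronic climb itself comes out as a barrier of 4.7 kcal/mol in electronic energy above the separated molecules at B3LYP-D3(BJ)/def2-SVP in the gas phase. For the ring closure as a whole the computation yields a reaction energy in free energy (low modes after Grimme, 1 M) between the separate, relaxed molecules of the two sides at ωB97M-V/def2-TZVP//B3LYP-D3(BJ)/def2-SVP in the gas phase that comes to -34.5 kcal/mol. The quantity that was asked for is the climb in free energy, and the result is a barrier of 20.9 kcal/mol in free energy (low modes after Grimme, 1 M) above the separated molecules at ωB97M-V/def2-TZVP//B3LYP-D3(BJ)/def2-SVP in the gas phase. Set beside that value, the blind forecast of 23.5 kcal/mol for the barrier in free energy (low modes after Grimme, 1 M) above the separated molecules at ωB97M-V/def2-TZVP//B3LYP-D3(BJ)/def2-SVP in the gas phase came out 2.6 kcal/mol too high.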